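Bonds first, and here is the step as drawn: `[CuH:5]<-1<-2(<-[P](C)(c3ccccc3[P:4]1(C)C)C)<-[CH2:3]=[CH:2]2[C@H](NC(=O)[C@H]1CCCNC1)CCC(=O)OC>>[Cu:5]<-1(<-[P](C)(C)c2ccccc2[P:4]1(C)C)[C@@H:2]([C@@H](CCC(OC)=O)NC(=O)[C@H]1CCCNC1)[CH3:3]`. As drawn, C3-H5 forms while Cu5-H5 and Cu5-C3 break. The step is the shift of a hydride from copper to the end carbon of a bound alkene.

Now I read the drawing from the metal outward. At the start Cu5 holds bis(dimethylphosphino)benzene, and P4 is one of the phosphorus atoms of that chelate, each carrying its methyl groups and joined through the benzene ring. Besides the phosphorus atoms, Cu5 carries H5 and holds the alkene C2-C3 side-on. C3 is the terminal carbon, a methylene. C2 carries one hydrogen and a stereocentre, and that stereocentre has an amide nitrogen, whose carbonyl sits on a piperidine ring, plus a chain ending in a methyl ester. In the end structure Cu5 sits on C2 as an alkyl, C3 has become a methyl group holding the former H5, and the chelate stays on the metal.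

OrbMol v2 (a neural network potential) supplied both energies and geometries; OrbMol v2 approximates ωB97M-V/def2-TZVPD, and a small network taught at that level on similar steps corrected geometries and energies alike.

The drawing leaves a few things open, and I want them written down before any talk of shape. Can the alkene sit the other way round, with copper ending on C3? The direction of addition was set by the drawing and not found by the calculation, and the direction with Cu5 on C3 is not told here. Do the amide, the ester or the piperidine nitrogen get a turn as the reactive site? No other reactive group of the molecule was tried. Which spin state applies to the copper complex? The complex was taken as a singlet throughout.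

Where is H5 when the system stands at the saddle point? At the start Cu5-H5 is 1.58 Å, at the saddle point 1.60 Å, and C3-H5 is 1.64 Å at the transition state and 1.10 Å at the end. What happens to the grip of Cu5 on C3 along the path? Cu5-C3 passes from 2.12 Å at the start to 2.07 Å in the transition structure and to 2.86 Å at the end. And the alkene carbons and the remaining copper contacts? C2-C3 moves from 1.37 Å through 1.43 Å at the saddle point to 1.54 Å. Cu5-C2 is 1.99 Å at the end. Cu5-P4 goes from 2.25 Å in the transition structure to 2.32 Å at the end.

How does it all cost out? The scale is gas-phase electronic energy, from the first minimum. This step has an 11.1 kcal/mol barrier. The barrier is that of one initial conformer. The end lies 9.2 kcal/mol below the start, which leaves 20.3 kcal/mol for the reverse step. Zero-point energy is not part of the electronic energies, while a hydrogen moves in this step.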